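The step as drawn is `CC(C)(C)[C:4]([C+](C(F)(F)F)[CH:2]=[CH2:8])=[CH2:9]>>CC(C)(C)[C:4]1=C(C(F)(F)F)[CH+:2][CH2:8][CH2:9]1`. Start with the neighbours of the reacting atoms. C9 is a methylene end on C4, and C4 also carries the tert-butyl group. C8 is a methylene end on C2. Between C4 and C2 stands the carbon with the formal positive charge, and that carbon bears the trifluoromethyl group. As drawn, from left to right, this step is a 4 pi electrocyclic ring closure of a pentadienyl cation. The product as drawn holds a five-membered ring. C8-C9 forms. C8-C2 drops to a single bond. C4-C9 drops to a single bond. The bond between C4 and the carbon that bears the trifluoromethyl group rises to a double bond.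

What has to be known? How close must the two methylene ends come at the saddle point, how much of the new bond exists there, and what has happened to the two drawn double bonds? The bond orders are of Wiberg's kind, in the IAO basis and the charges are IAO charges, at B3LYP-D3(BJ)/def2-SVP. The calculation locates a saddle point with a single imaginary frequency of 188i cm-1. There the two ends stand at a C8-C9 distance of 2.51 Å at the transition state, with a C8-C9 bond order of 0.25. Once the ring has closed, the optimised structure has a C8-C9 distance of 1.53 Å at the product end of the path. How far has the new bond come at the saddle point? C8-C9 stands at 15% of its change in bond order at the transition state. And the two double bonds? The same structure has a C8-C2 bond order of 1.53 and a C4-C9 bond order of 1.50. Where on the path does that place it? The saddle point is early.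

Does charge move onto the two methylene ends on the way there? The starting cation has C8 with a charge of -0.10 e at the reactant end of the path and C9 with a charge of -0.14 e. The saddle point has C8 with a charge of -0.12 e at the transition state and C9 with a charge of -0.15 e.

Now the energies. The level is ωB97M-V/def2-TZVP//B3LYP-D3(BJ)/def2-SVP in the gas phase and the energies are given in free energy (harmonic, 1 M), unless something else is named; a barrier is counted from the minimum at the reactant end of the path. How high is the climb, and how much does the answer depend on the method? In the calculation, on the geometries optimised at B3LYP-D3(BJ)/def2-SVP, the saddle point's and those of the minima on both sides, the barrier in free energy (harmonic, 1 M) above the minimum at the reactant end of the path in the gas phase comes to 1.5 kcal/mol at B3LYP-D3(BJ)/def2-SVP, 1.6 kcal/mol at B3LYP/6-31G(d), 1.8 kcal/mol at M06-2X/6-31G(d), 0.7 kcal/mol at PBE0-D3(BJ)/def2-SVP and 0.9 kcal/mol at ωB97M-V/def2-TZVP. And where does the step end? The path arrives at a reaction energy in free energy (harmonic, 1 M) between the minima at the two ends of the path at ωB97M-V/def2-TZVP//B3LYP-D3(BJ)/def2-SVP in the gas phase that comes to -40.1 kcal/mol.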